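The bonds to be made and broken come first, in the step `FC(F)(F)/[CH:9]=[CH:1]/CCC/[CH:7]=[CH:4]/[C:6](Cl)=[CH2:5]>>FC(F)(F)[C@H:9]1[CH2:5][C:6](Cl)=[CH:4][C@@H:7]2CCC[C@@H:1]21`. Two bonds form, C5-C9 and C7-C1. No bond breaks in the drawing. C9-C1 drops to a single bond, C5-C6 drops to a single bond, C4-C7 drops to a single bond, and C6-C4 rises to a double bond. The chlorine stays on C6 and the trifluoromethyl group stays on C9. The product as drawn holds a six-membered ring fused to a five-membered ring. The step drawn here, read from left to right, is an intramolecular Diels-Alder reaction. At the saddle point the ring fusion is cis.

What has to be known before anyone quotes a barrier for this step? How high does the saddle point stand? In which kind of energy is that height counted, and from which zero? Does the figure stay put when the kind of energy changes? Energies are given in electronic energy at ωB97M-V/def2-TZVP//B3LYP-D3(BJ)/def2-SVP in the gas phase and a barrier is counted from the reactant at its lowest located minimum, unless something else is named. Begin with the bare electronic energy: the calculation places the saddle point at a 25.5 kcal/mol barrier in electronic energy above the reactant at its lowest located minimum at ωB97M-V/def2-TZVP//B3LYP-D3(BJ)/def2-SVP in the gas phase.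

What does zero-point energy do to that figure? With it, the step has a 26.0 kcal/mol barrier in electronic energy with zero-point energy above the reactant at its lowest located minimum at ωB97M-V/def2-TZVP//B3LYP-D3(BJ)/def2-SVP in the gas phase. Read as a shift, the barrier, counted from the reactant at its lowest located minimum, moves by 0.5 kcal/mol when electronic energy with zero-point energy takes the place of electronic energy at B3LYP-D3(BJ)/def2-SVP in the gas phase: the two values count as about the same. And enthalpy? Here the step shows a 24.7 kcal/mol barrier in enthalpy above the reactant at its lowest located minimum at ωB97M-V/def2-TZVP//B3LYP-D3(BJ)/def2-SVP in the gas phase. As a shift, the barrier, counted from the reactant at its lowest located minimum, moves by 0.8 kcal/mol when enthalpy takes the place of electronic energy at B3LYP-D3(BJ)/def2-SVP in the gas phase: the two values count as about the same.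

A sceptic then asks for the quantity that belongs in a rate. The free energy of activation is the difference in free energy between the saddle point and the reactant. With harmonic vibrations, the calculation arrives at a 29.8 kcal/mol barrier in free energy (harmonic, 1 atm) above the reactant at its lowest located minimum at ωB97M-V/def2-TZVP//B3LYP-D3(BJ)/def2-SVP in the gas phase. The matching shift reads differently in form: the barrier, counted from the reactant at its lowest located minimum, rises by 4.3 kcal/mol when free energy (harmonic, 1 atm) takes the place of electronic energy at B3LYP-D3(BJ)/def2-SVP in the gas phase. What about the soft vibrations? Treating the low modes separately, the step carries a 28.0 kcal/mol barrier in free energy (low modes after Grimme, 1 atm) above the reactant at its lowest located minimum at ωB97M-V/def2-TZVP//B3LYP-D3(BJ)/def2-SVP in the gas phase. Does the standard state matter? The harmonic count now stands at a 29.8 kcal/mol barrier in free energy (harmonic, 1 M) above the reactant at its lowest located minimum at ωB97M-V/def2-TZVP//B3LYP-D3(BJ)/def2-SVP in the gas phase. The count with treated low modes stands at a 28.0 kcal/mol barrier in free energy (low modes after Grimme, 1 M) above the reactant at its lowest located minimum at ωB97M-V/def2-TZVP//B3LYP-D3(BJ)/def2-SVP in the gas phase.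

One question remains: from where is the climb counted? One molecule reacts here, so there are no separated partners and no complex of two. The path has its own end, though, and that end is a starting point too. Counted from there, the step has a 24.1 kcal/mol barrier in electronic energy above the minimum at the reactant end of the path at ωB97M-V/def2-TZVP//B3LYP-D3(BJ)/def2-SVP in the gas phase.

Where does the step lead? The path ends with a -42.1 kcal/mol reaction energy in electronic energy between the minima at the two ends of the path at ωB97M-V/def2-TZVP//B3LYP-D3(BJ)/def2-SVP in the gas phase. It also shows a -39.0 kcal/mol reaction energy in electronic energy between the minima at the two ends of the path at B3LYP-D3(BJ)/def2-SVP in the gas phase.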